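`c1csc([C:6]#[N+:5][O-:2])c1.CS[C:4]#[CH:7]`

I start with the ring of five reacting atoms: C6, N5 and O2 from one molecule, C4 and C7 from the other. The step as drawn is `c1csc([C:6]#[N+:5][O-:2])c1.CS[C:4]#[CH:7]>>CS[c:4]1[c:6](-c2cccs2)[n:5][o:2][cH:7]1`. The step drawn here, read from left to right, is a 1,3-dipolar cycloaddition of a nitrile oxide to an alkyne. In `[O-:2][N+:5]#[C:6]c1cccs1`, C6 carries the thiophene ring and is triply bonded to N5, and N5 carries O2. In `[CH:7]#[C:4]SC`, C4 carries the methylthio group, C7 carries the hydrogen, and the two share a triple bond. Two bonds form: C6-C4 and O2-C7. So the sulfur-bearing carbon goes to C6, and the terminal carbon goes to O2.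

Now my questions. How high is the barrier of this one saddle point? Which number do I get when I change the kind of energy? Which number do I get when I keep the geometries and change the level?

I fix my convention here: unless something else is named, barriers are counted from the separated molecules and given in electronic energy, in the gas phase, at ωB97M-V/def2-TZVP//B3LYP-D3(BJ)/def2-SVP. The calculation gives a barrier that comes to 12.9 kcal/mol in electronic energy above the separated molecules at ωB97M-V/def2-TZVP//B3LYP-D3(BJ)/def2-SVP in the gas phase.

I go through the kinds of energy one at a time, starting from this bare electronic energy. The saddle point now shows a barrier that comes to 13.4 kcal/mol in electronic energy with zero-point energy above the separated molecules at ωB97M-V/def2-TZVP//B3LYP-D3(BJ)/def2-SVP in the gas phase. The barrier, counted from the separated molecules, moves by 0.5 kcal/mol when electronic energy with zero-point energy takes the place of electronic energy at B3LYP-D3(BJ)/def2-SVP in the gas phase: the two values count as about the same.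

Enthalpy is my next stop. Here I note a barrier that comes to 13.1 kcal/mol in enthalpy above the separated molecules at ωB97M-V/def2-TZVP//B3LYP-D3(BJ)/def2-SVP in the gas phase. The barrier, counted from the separated molecules, moves by 0.2 kcal/mol when enthalpy takes the place of electronic energy at B3LYP-D3(BJ)/def2-SVP in the gas phase: the two values count as about the same.

Now free energy. I write down a barrier that comes to 25.3 kcal/mol in free energy (harmonic, 1 atm) above the separated molecules at ωB97M-V/def2-TZVP//B3LYP-D3(BJ)/def2-SVP in the gas phase. The barrier, counted from the separated molecules, rises by 12.4 kcal/mol when free energy (harmonic, 1 atm) takes the place of electronic energy at B3LYP-D3(BJ)/def2-SVP in the gas phase.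

The treatment of low modes after Grimme places each vibration's entropy between that of a harmonic oscillator and that of a free rotor, nearer the rotor the softer the vibration, and it leaves zero-point energy and enthalpy harmonic. With that treatment I write down a barrier that comes to 26.4 kcal/mol in free energy (low modes after Grimme, 1 atm) above the separated molecules at ωB97M-V/def2-TZVP//B3LYP-D3(BJ)/def2-SVP in the gas phase. The barrier, counted from the separated molecules, rises by 13.5 kcal/mol when free energy (low modes after Grimme, 1 atm) takes the place of electronic energy at B3LYP-D3(BJ)/def2-SVP in the gas phase.

The standard state is the next thing I change. For the harmonic treatment I record a barrier that comes to 23.4 kcal/mol in free energy (harmonic, 1 M) above the separated molecules at ωB97M-V/def2-TZVP//B3LYP-D3(BJ)/def2-SVP in the gas phase. The barrier, counted from the separated molecules, rises by 10.5 kcal/mol when free energy (harmonic, 1 M) takes the place of electronic energy at B3LYP-D3(BJ)/def2-SVP in the gas phase. For the low modes after Grimme I record a barrier that comes to 24.5 kcal/mol in free energy (low modes after Grimme, 1 M) above the separated molecules at ωB97M-V/def2-TZVP//B3LYP-D3(BJ)/def2-SVP in the gas phase. The barrier, counted from the separated molecules, rises by 11.6 kcal/mol when free energy (low modes after Grimme, 1 M) takes the place of electronic energy at B3LYP-D3(BJ)/def2-SVP in the gas phase.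

Now I keep the structures and change only the level. One set of structures, the saddle point and the minima on both sides as optimised at B3LYP-D3(BJ)/def2-SVP, gives a barrier in electronic energy above the separated molecules in the gas phase of 9.1 kcal/mol at B3LYP-D3(BJ)/def2-SVP, 11.4 kcal/mol at B3LYP-D3(BJ)/def2-TZVP, 14.4 kcal/mol at M06-2X/6-311+G(d,p), 16.1 kcal/mol at ωB97X-D/def2-TZVP and 12.9 kcal/mol at ωB97M-V/def2-TZVP. I read each one against the level of the geometries. From B3LYP-D3(BJ)/def2-SVP to B3LYP-D3(BJ)/def2-TZVP//B3LYP-D3(BJ)/def2-SVP the barrier, counted from the separated molecules, rises by 2.3 kcal/mol; both barriers are in electronic energy in the gas phase. Next, from B3LYP-D3(BJ)/def2-SVP to M06-2X/6-311+G(d,p)//B3LYP-D3(BJ)/def2-SVP the barrier, counted from the separated molecules, rises by 5.3 kcal/mol; both barriers are in electronic energy in the gas phase. Then, from B3LYP-D3(BJ)/def2-SVP to ωB97X-D/def2-TZVP//B3LYP-D3(BJ)/def2-SVP the barrier, counted from the separated molecules, rises by 7.0 kcal/mol; both barriers are in electronic energy in the gas phase.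

Where does the step lead? It ends at `CSc1conc1-c1cccs1`. The path has a reaction energy of -72.6 kcal/mol in electronic energy between the minima at the two ends of the path at B3LYP-D3(BJ)/def2-SVP in the gas phase. The same path shows a reaction energy of -77.5 kcal/mol in electronic energy between the minima at the two ends of the path at ωB97M-V/def2-TZVP//B3LYP-D3(BJ)/def2-SVP in the gas phase.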